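`CS/[CH:7]=[CH:8]/[CH:5]=[CH2:3].C1CC1[CH:6]=[O:2]>>CS[C@H:7]1[CH:8]=[CH:5][CH2:3][C@@H:6](C2CC2)[O:2]1`

Two new bonds close the ring: C3-C6 forms and C7-O2 forms. As drawn, an open-chain diene bearing a methylthio group at one terminus meets an aldehyde bearing a cyclopropyl ring, and the product is a six-membered ring holding one oxygen atom and one double bond. Partner A is `[CH2:3]=[CH:5]/[CH:8]=[CH:7]/SC`, which bears C3, C5, C7 and C8, and partner B is `[O:2]=[CH:6]C1CC1`, which bears O2 and C6. Where the path begins, the two partners lie side by side in one complex.

Reactant end of the path, transition state, product end: in that order, the Wiberg orders (IAO basis, at B3LYP-D3(BJ)/def2-SVP) of the bonds that change: C3-C6 0.00, 0.54, 0.99; C7-O2 0.00, 0.26, 0.99; C5-C8 1.12, 1.46, 1.90; C3-C5 1.87, 1.33, 1.03; C8-C7 1.77, 1.42, 1.02; C6-O2 1.85, 1.39, 0.93.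

C3 is the unsubstituted methylene end of the diene and C6 is the aldehyde carbon next to the cyclopropyl ring, while C7 is the diene carbon bonded to sulfur and O2 is the carbonyl oxygen. In the endo transition state, a ring of six reacting atoms, among the bonds that form or break the one furthest along at the transition state is C3-C6, which forms, at 55% of its change in bond order; the one least far along is C7-O2, which forms, at 26%.

Again reactant end, transition state, product end of the path: the labelled atoms' IAO charges, at B3LYP-D3(BJ)/def2-SVP, in e: C3 -0.31, -0.29, -0.26; C5 -0.12, -0.08, -0.13; C8 -0.18, -0.18, -0.17; C7 -0.23, -0.13, 0.02; C6 0.27, 0.18, 0.10; O2 -0.41, -0.52, -0.39.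

O2 is drawn doubly bonded to C6 in partner B and ends as the ring oxygen between C6 and C7. The calculation finds that at the transition state O2 is more negative than at the reactant end of the path, by 0.11 e, and than at the product end, by 0.13 e. C7 keeps its methylthio group throughout and ends with both sulfur and oxygen attached. According to the computed charges, on the way to the transition state C7 has become more positive by 0.10 e: the largest such shift among the labelled atoms. For the sulfur-bearing diene counted whole, methylthio group included, partner A as a whole bears a net charge of +0.27 e at the transition state: it has given up that much negative charge to the other partner.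

The Wiberg orders of an atom's own changing bonds, summed at the reactant end of the path, then at the transition state, then at the product end: O2 (C7-O2 and C6-O2): 1.85, 1.65, 1.92, with its lowest value at the transition state; C7 (C7-O2 and C8-C7): 1.77, 1.68, 2.01, with a value at the transition state that is neither its lowest nor its highest by as much as 0.10. Lowest at the transition state, by 0.10 or more against both ends, in 95, neither lowest nor highest by that much in 5, highest in 0: that is how the sum of the orders of an atom's changing bonds stands in every 100 labelled atoms, in the steps computed for this set as this one was, that have two or more such bonds and are more negative at the transition state than at either end of the path; O2 is among the 95 with the lowest sum at the transition state.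

For closing the oxygen-containing ring from the diene and the aldehyde, the computed result is a barrier of 23.8 kcal/mol in electronic energy above the separated molecules at ωB97M-V/def2-TZVP//B3LYP-D3(BJ)/def2-SVP in the gas phase.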